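`CCOC(=O)c1ccc(-[c:2]2[n:5][s:6][c:9](=O)[o:8]2)cc1>>CCOC(=O)c1ccc([C:2]#[N+:5][S-:6])cc1.O=[C:9]=[O:8]`

`CC(C)(C)c1ccc(-[c:2]2[n:5][s:6][c:9](=O)[o:8]2)cc1>>CC(C)(C)c1ccc([C:2]#[N+:5][S-:6])cc1.O=[C:9]=[O:8]`

As drawn, from left to right, either reaction is a loss of carbon dioxide from a 1,3,4-oxathiazol-2-one to a nitrile sulfide.

The ethoxycarbonyl member and the tert-butyl member share the same working part: a five-membered ring of carbon, nitrogen, sulfur, carbon and oxygen, with a benzene ring attached to it. Going round the reacting ring, C2 carries the benzene ring and is bonded to N5; N5 is bonded to S6; S6 to the carbonyl carbon C9; C9 to the ring oxygen O8; and O8 is bonded back to C2. In both reactions two ring bonds break, C2-O8 and S6-C9, and the drawing shows no new bond between atoms that were apart. C9 leaves with O8 and its own carbonyl oxygen, and C9-O8 rises to a double bond. C2-N5 is drawn as a triple bond on the product side. S6 stays on N5, with a positive charge drawn on N5 and a negative charge on S6.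

The one change is the group on the benzene ring. The ethoxycarbonyl member has an ester group there, joined through its carbonyl carbon; the tert-butyl member has a carbon bearing three methyl groups. In each, the group stands para to the ring carbon joined to C2, with three ring bonds between them. It sits neither on an atom that changes a bond nor next to one. Each reaction gives two products: carbon dioxide, and the nitrile sulfide that keeps its group on the benzene ring.

Which barrier is the lower is said only for gaps over 1.0 kcal/mol; the numbers compared are electronic energies at B3LYP-D3(BJ)/def2-SVP; either member's barrier starts from the reactant at its lowest located minimum; the geometries come from the gas phase for both media.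

For the ethoxycarbonyl member the barrier in the gas phase is 34.2 kcal/mol, for the tert-butyl member it is 33.5 kcal/mol; the gap, 0.7 kcal/mol, is too close to call.

The barriers in a conductor-like polarizable continuum model of acetonitrile are 33.4 kcal/mol for the ethoxycarbonyl member and 32.1 kcal/mol for the tert-butyl member, a gap of 1.3 kcal/mol with the tert-butyl member as the lower.

The barriers move by -0.8 kcal/mol for the ethoxycarbonyl member and by -1.4 kcal/mol for the tert-butyl member between the gas phase and the conductor-like model of acetonitrile; taken as the tert-butyl member's barrier less the ethoxycarbonyl member's, the gap is -0.7 kcal/mol in the gas phase and -1.3 kcal/mol in the conductor-like model of acetonitrile, a move of 0.6 kcal/mol.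

Taking the counted pairs of the class together, 189 pairs of 157 reactions, barriers move by 1.1 kcal/mol in the median, gaps by 0.5 kcal/mol, each taken without its sign; in eight of ten pairs the gap moves by 1.3 kcal/mol at most; among the 73 pairs with a called gap in the gas phase the order is the same in the conductor-like model of acetonitrile for 51, the other way round for none and too close to call for 22; this pair is one of those counted.

Where a further pair of the class comes in, carry the gap over from the gas phase to the conductor-like model of acetonitrile unchanged and allow 1.3 kcal/mol, which covers eight cases of ten; a single barrier is another matter: its median move, 1.1 kcal/mol, is at least twice the gap's, 0.5 kcal/mol; how true the continuum model is lies outside these numbers.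

This pair's gap moves by 0.6 kcal/mol, within the allowance of 1.3 kcal/mol; and an order that cannot be called in the gas phase is called in the conductor-like model of acetonitrile: the lower barrier is the tert-butyl member's.

How often such an estimate holds was counted on some computed cases of the class; for further cases it may hold less often.

The gas-phase barriers are better taken from ωB97M-V/def2-TZVP, which on the same geometries gives 42.2 kcal/mol for the ethoxycarbonyl member and 41.0 kcal/mol for the tert-butyl member.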